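Let us start with what the drawing shows. The diene `o1[cH:9][cH:1][cH:7][cH:2]1` is a five-membered ring with one oxygen, and that oxygen is bonded to both C9 and C2, the two carbons that will react. Between them lie C1 and C7. The partner `O=C1C=C(Br)C(=O)[CH:8]=[CH:6]1` is a six-membered ring with two carbonyl groups and two carbon-carbon double bonds. One of these bears the bromine; the other is C6-C8, with a hydrogen on each carbon and a carbonyl group next to each. It is this unsubstituted double bond that reacts, and the bromine keeps its place on the far side of the ring.

Now we follow the bonds to the product `O=C1C=C(Br)C(=O)[C@@H:8]2[C@@H:2]3O[C@@H:9]([CH:1]=[CH:7]3)[C@H:6]12`. C9-C6 forms and C2-C8 forms. C9-C1 drops to a single bond, C7-C2 drops to a single bond, and C6-C8 drops to a single bond. C1-C7 rises to a double bond. The oxygen stays between C9 and C2 and becomes a bridge in the product. At the saddle point the reacting atoms form a ring of six atoms, and the approach we are looking at is the exo one.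

The saddle point and the minima on both sides were optimised at B3LYP-D3(BJ)/def2-SVP; the other levels are single points on those structures. How high is the barrier at the geometry's own level, and what do the other levels make of it? Before any energy, our convention: barriers are counted from the separated molecules; unless something else is named they are given in electronic energy, in the gas phase, at B3LYP-D3(BJ)/def2-SVP.

For the step at the geometry's own level, we get a 12.5 kcal/mol barrier in electronic energy above the separated molecules at B3LYP-D3(BJ)/def2-SVP in the gas phase. Across the step, the same level yields a -6.3 kcal/mol reaction energy in electronic energy between the separate, relaxed molecules of the two sides at B3LYP-D3(BJ)/def2-SVP in the gas phase.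

What does the dispersion term contribute here? As computed, at B3LYP-D3(BJ)/def2-SVP, in electronic energy, the D3(BJ) dispersion term lowers the barrier, counted from the separated molecules, by 9.3 kcal/mol. The level that leaves this term out and keeps the basis set has a 21.8 kcal/mol barrier in electronic energy above the separated molecules at B3LYP/def2-SVP//B3LYP-D3(BJ)/def2-SVP in the gas phase. Its energy balance is a 2.3 kcal/mol reaction energy in electronic energy between the separate, relaxed molecules of the two sides at B3LYP/def2-SVP//B3LYP-D3(BJ)/def2-SVP in the gas phase.

Then we change the basis set as well. Here the calculation finds a 20.5 kcal/mol barrier in electronic energy above the separated molecules at B3LYP/6-31G(d)//B3LYP-D3(BJ)/def2-SVP in the gas phase, alongside a 0.3 kcal/mol reaction energy in electronic energy between the separate, relaxed molecules of the two sides at B3LYP/6-31G(d)//B3LYP-D3(BJ)/def2-SVP in the gas phase. Set against the geometry's own level, going from B3LYP-D3(BJ)/def2-SVP to B3LYP/6-31G(d)//B3LYP-D3(BJ)/def2-SVP, in electronic energy in the gas phase, raises the barrier, counted from the separated molecules, by 8.0 kcal/mol.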